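What happens at each atom of this ring when it gives up two hydrogens, and how high is the barrier of that step?

Start from the structures as drawn: `Fc1cccc([C@@H:10]2[CH:2]=[CH:6][CH2:7][CH:5]=[CH:4]2)c1>>Fc1cccc(-[c:10]2[cH:2][cH:6][cH:7][cH:5][cH:4]2)c1.[H][H]`.

The step drawn here, read from left to right, is a loss of dihydrogen from a cyclohexa-1,4-diene to an arene.

Look at what sits on the reacting atoms. Going round the six-membered ring from C10, the atoms are C2, C6, C7, C5 and C4, and C4 is bonded back to C10. C10 and C7 are the two saturated carbons of the ring, three bonds apart by either path. C10 carries H10 and a fluorophenyl ring, and the fluorine stands meta to the carbon of that ring which is joined to C10. C7 is a methylene carbon: it carries H7 and a second hydrogen, which stays on it. The neighbours of both saturated carbons are alkene carbons: C2 and C4 next to C10, C6 and C5 next to C7. The two double bonds are C2-C6 and C5-C4, and each of these four alkene carbons bears one hydrogen, which also stays in place.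

Now the bonds. Two bonds break, C10-H10 and C7-H7, and one bond forms, H10-H7, between the two hydrogens that leave the ring. Inside the ring, the four bonds drawn single in the reactant, C10-C2, C10-C4, C6-C7 and C7-C5, gain double-bond character. The two drawn double bonds, C2-C6 and C5-C4, drop to ring bonds of the new arene.

What is new in the product is a benzene ring where the diene ring stood, joined through C10 to the fluorophenyl ring, which is drawn unchanged. C10 now bears no hydrogen, C7 bears one, and H10 and H7 leave as a molecule of dihydrogen.

Both barriers count from the reactant at its lowest located minimum, at B3LYP-D3(BJ)/def2-SVP, with geometries and harmonic frequencies of that level, as an ideal gas at 298.15 K and 1 atm; in this class one molecule passes through the saddle point.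

Added here are the changes in zero-point energy and thermal enthalpy and the entropy term, which is minus the temperature times the change in entropy.

The barrier goes from 45.2 kcal/mol in electronic energy to 41.4 kcal/mol in free energy: by -3.8 kcal/mol.

Over 74 counted reactions of the class: a median of -4.0 kcal/mol, -4.3 kcal/mol to -3.5 kcal/mol for four in five; here it lies inside that range.

Among these reactions a correction of -4.0 kcal/mol brought the electronic barrier to the one in free energy, within a margin of 0.5 kcal/mol, in at least four cases in five.

Here: 41.2 kcal/mol with the median correction, 41.4 kcal/mol by the calculation: 0.2 kcal/mol apart, inside the margin.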